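`C[c:1]1[n:4][n:11][cH:6][n:10][n:8]1.N#CC[CH:3]=[CH2:7]`

The ring carbon C1 carries a methyl group and the ring carbon C6 carries only hydrogen, and each of these two carbons has two nitrogen neighbours in the six-membered ring. On the alkene, C3 bears a cyanomethyl group and C7 is a methylene end. The step is drawn as `C[c:1]1[n:4][n:11][cH:6][n:10][n:8]1.N#CC[CH:3]=[CH2:7]>>C[C@:1]12[N:4]=[N:11][C@H:6]([N:10]=[N:8]1)[CH2:7][C@@H:3]2CC#N`. The step drawn here, read from left to right, is a Diels-Alder reaction of an azine with an alkene. C1-C3 and C6-C7 form as new bonds, N4-N11 and N8-N10 rise to double bonds, and C3-C7 drops to a single bond.

The forecaster reasoned that the four nitrogen atoms made the ring electron deficient. The forecaster argued that the cyanomethyl group gave the double bond no electrons, and it judged the alkene a poor partner. The methyl group on C1 should also push the barrier up. The forecaster reasoned that two new carbon-carbon single bonds would replace two pi bonds, and it expected the adduct to lie clearly below the reactants.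

Energies are given in electronic energy at ωB97M-V/def2-TZVP//B3LYP-D3(BJ)/def2-SVP in the gas phase, unless something else is named, and a barrier is counted from the separated molecules. The climb to the saddle point comes out as a barrier of 15.6 kcal/mol in electronic energy above the separated molecules at ωB97M-V/def2-TZVP//B3LYP-D3(BJ)/def2-SVP in the gas phase. On the height of this climb, the blind forecast of 24.0 kcal/mol for the barrier in electronic energy above the separated molecules at ωB97M-V/def2-TZVP//B3LYP-D3(BJ)/def2-SVP in the gas phase came out 8.4 kcal/mol too high.

The kinds of energy can now be taken in turn. The first correction yields a barrier of 17.6 kcal/mol in electronic energy with zero-point energy above the separated molecules at ωB97M-V/def2-TZVP//B3LYP-D3(BJ)/def2-SVP in the gas phase. The enthalpy of activation is the difference in enthalpy between the saddle point and the separated molecules, with the vibrational, rotational and translational heat terms included. The saddle point then stands at a barrier of 16.6 kcal/mol in enthalpy above the separated molecules at ωB97M-V/def2-TZVP//B3LYP-D3(BJ)/def2-SVP in the gas phase. Entropy enters next, and the step shows a barrier of 31.8 kcal/mol in free energy (harmonic, 1 atm) above the separated molecules at ωB97M-V/def2-TZVP//B3LYP-D3(BJ)/def2-SVP in the gas phase. The change of standard state leads to a barrier of 29.9 kcal/mol in free energy (harmonic, 1 M) above the separated molecules at ωB97M-V/def2-TZVP//B3LYP-D3(BJ)/def2-SVP in the gas phase.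

The method is the next thing to vary. Keeping the structures of the saddle point and of the minima on both sides as B3LYP-D3(BJ)/def2-SVP gave them, the barrier in electronic energy above the separated molecules in the gas phase is 11.4 kcal/mol at B3LYP-D3(BJ)/def2-SVP, 19.8 kcal/mol at B3LYP/6-31G(d), 11.2 kcal/mol at M06-2X/6-31G(d), 8.1 kcal/mol at PBE0-D3(BJ)/def2-SVP and 15.6 kcal/mol at ωB97M-V/def2-TZVP. For the first alternative, going from B3LYP-D3(BJ)/def2-SVP to B3LYP/6-31G(d)//B3LYP-D3(BJ)/def2-SVP, in electronic energy in the gas phase, raises the barrier, counted from the separated molecules, by 8.4 kcal/mol.

Continuum solvent comes last. Going from the gas phase to the SMD (solvation model based on density) continuum model of acetonitrile at B3LYP-D3(BJ)/def2-SVP, in electronic energy, moves the barrier, counted from the separated molecules, by 0.5 kcal/mol, which counts as about the same, and going from the gas phase to the SMD (solvation model based on density) continuum model of toluene at B3LYP-D3(BJ)/def2-SVP, in electronic energy, raises the barrier, counted from the separated molecules, by 2.3 kcal/mol.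

The path ends at a reaction energy of -21.5 kcal/mol in electronic energy between the minima at the two ends of the path at ωB97M-V/def2-TZVP//B3LYP-D3(BJ)/def2-SVP in the gas phase. The step also has a reaction energy of -25.3 kcal/mol in electronic energy between the separate, relaxed molecules of the two sides at ωB97M-V/def2-TZVP//B3LYP-D3(BJ)/def2-SVP in the gas phase. The blind forecast of -22.0 kcal/mol for the reaction energy in electronic energy between the separate, relaxed molecules of the two sides at ωB97M-V/def2-TZVP//B3LYP-D3(BJ)/def2-SVP in the gas phase came out 3.3 kcal/mol too high.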